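`C[n:6]1[n:7][n:4][c:3](-c2ccccc2-c2cccc(Cl)c2)[n:8]1`

Notes on the tetrazole step, for later. Start with what sits where. N6 carries the methyl group. C3 carries a phenyl ring, and that ring holds a chlorophenyl ring at its ortho position. N7 and N4 carry no substituent, and neither does N8, the ring atom between C3 and N6. The ring has five atoms.

As drawn: `C[n:6]1[n:7][n:4][c:3](-c2ccccc2-c2cccc(Cl)c2)[n:8]1>>C[N-:6][N+:8]#[C:3]c1ccccc1-c1cccc(Cl)c1.[N:7]#[N:4]`.

As drawn, from left to right, this step is a loss of dinitrogen from a 2,5-disubstituted tetrazole to a nitrile imine.

C3-N4 and N6-N7 break, and N7 and N4 leave as dinitrogen. C3, N8 and N6 stay joined as a chain of three atoms in the other product. That chain ends in N6, which keeps the methyl group, and in C3, which keeps the aryl part.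

Next, the forecaster's reasoning, from the structures alone. The forecaster reasoned that the barrier would have to pay for the ring's lost stabilization and for two bond ruptures. It reasoned that the new triple bond of dinitrogen would repay only part of that bill. The forecaster argued that N6-N7 would lengthen first because a nitrogen-nitrogen single bond in the ring should be the weaker one. It reasoned that this stretch would let N7 and N4 begin to pair up. The forecaster reasoned that C3-N4 would cleave only as the fragments moved apart. The forecaster judged that the products would lie above the reactant in energy and that the triple bond would form only near the end, so it expected a late transition state. It expected one stage through one saddle point, with no intermediate between the reactant and the separated fragments.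

Now the path itself, from the reactant end. Conventions for these notes: the level is B3LYP-D3(BJ)/def2-SVP in the gas phase and the energies are given in electronic energy, unless something else is named; a barrier is counted from the minimum at the reactant end of the path. Also, bond orders are Wiberg bond orders in the IAO basis.

Take C3-N4 and N6-N7: 1% into the stretch of the path in which the bonds change, the electronic energy at B3LYP-D3(BJ)/def2-SVP in the gas phase stands at 7.9 kcal/mol above the minimum at the reactant end of the path; C3-N4 is 1.38 Å long (bond order 1.28), N6-N7 is 1.42 Å long (1.20).

Where does the transition state lie? The transition state lies at 55% of the stretch of the path in which the bonds change. The blind forecast that the transition state would be late holds: judged by how far the bond changes have come at the transition state, 68% on average (under 40% early, over 60% late), the transition state is late; the per cent of the stretch says where it lies on the way, which is another measure.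

Now the height of that saddle point. The climb to it comes with a 50.6 kcal/mol barrier in electronic energy above the minimum at the reactant end of the path at ωB97M-V/def2-TZVP//B3LYP-D3(BJ)/def2-SVP in the gas phase. Next to that stands a 41.4 kcal/mol barrier in electronic energy above the minimum at the reactant end of the path at B3LYP-D3(BJ)/def2-SVP in the gas phase. The blind forecast of 41.0 kcal/mol for the barrier in electronic energy above the minimum at the reactant end of the path at B3LYP-D3(BJ)/def2-SVP in the gas phase came out 0.4 kcal/mol too low, which counts as a hit.

And N6-N7 and C3-N4: do they change at once or one after the other? The blind forecast that N6-N7 would change before C3-N4 along the path stays open: the calculation does not settle it.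

For the overall shape, the forecast that the path would run in one stage holds: the path runs in one stage.

Back to C3-N4 and N6-N7: 98% into the stretch of the path in which the bonds change, the electronic energy at B3LYP-D3(BJ)/def2-SVP in the gas phase stands at 28.3 kcal/mol above the minimum at the reactant end of the path; C3-N4 is 2.40 Å long (bond order 0.08), N6-N7 is 2.54 Å long (0.08).

At 98% of that stretch the path is not yet at its end: the energy there lies 7.8 kcal/mol above the minimum at the product end of the path. The calculation gives a 20.5 kcal/mol reaction energy in electronic energy between the minima at the two ends of the path at B3LYP-D3(BJ)/def2-SVP in the gas phase.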